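What happens to this ring closure when the ethoxycarbonyl group on the alkyne partner is replaced by a 2-pyridyl group?

Start with the bonds. In `C/[N+:8]([CH2-:4])=[CH:2]/C.c1ccc(C[C:5]#[CH:1])nc1>>C[N:8]1[CH2:4][C:5](Cc2ccccn2)=[CH:1][C@H:2]1C` two bonds have to form, C2-C1 and C4-C5. As drawn, C2-N8 drops to a single bond and the triple bond C1-C5 ends up as a double bond. The new ring holds five atoms: N8, C4, C5, C1 and C2.

Now the structures. The shared molecule is `[CH2-:4]/[N+:8](C)=[CH:2]\C`. C4 is its methylene end and C2 is the carbon that bears a methyl group, and both are bonded to N8. The alkyne partner is `[CH:1]#[C:5]Cc1ccccn1` in the 2-pyridyl member and `[CH:1]#[C:5]CC(=O)OCC` in the ethoxycarbonyl member. C1 is the terminal alkyne carbon and C5 the inner one. In each partner the varied group stands on a methylene carbon bonded to C5. One methylene carbon therefore separates the group from C5, a reacting atom, and C1 lies beyond C5.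

That leaves three open questions. How high is the barrier in each member? How far has each new bond come at the transition state? Where does the step end?

Take the barrier to begin with, and note the convention for energies: unless something else is named, barriers are counted from the separated molecules and given in electronic energy, in the gas phase, at ωB97M-V/def2-TZVP//B3LYP-D3(BJ)/def2-SVP. In the calculation, from the ethoxycarbonyl member to the 2-pyridyl member the barrier in electronic energy above the separated molecules at ωB97M-V/def2-TZVP//B3LYP-D3(BJ)/def2-SVP in the gas phase goes up by 1.7 kcal/mol, from -0.2 kcal/mol to 1.5 kcal/mol.

Turn next to the transition states, where the bond orders are of Wiberg's kind, in the IAO basis, at B3LYP-D3(BJ)/def2-SVP. C5 carries the methylene carbon, so begin at that atom: how does C4-C5 stand against C2-C1? At the transition state of the 2-pyridyl member, C4-C5 and C2-C1 are about equally far along, and at the transition state of the ethoxycarbonyl member, C2-C1 and C4-C5 are about equally far along.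

Where on the path does each transition state lie, nearer the starting molecules or nearer the ring? For the position of the saddle point, the transition state is early in both members.

How do the members compare in bond progress and in evenness? The two members are about the same in the mean share of their change in bond order that the two forming bonds have made, the share of its change in bond order that C2-C1 has made, the share of its change in bond order that C4-C5 has made and the synchronicity, all at the transition state.

Now the end of the step, the rings `C[C@@H]1C=C(Cc2ccccn2)CN1C` and `CCOC(=O)CC1=C[C@@H](C)N(C)C1`. For these two products, the reaction energy in electronic energy between the separate, relaxed molecules of the two sides at ωB97M-V/def2-TZVP//B3LYP-D3(BJ)/def2-SVP in the gas phase for the ethoxycarbonyl member, -87.1 kcal/mol, is lower than that for the 2-pyridyl member, -85.7 kcal/mol.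

Finally, take the barriers at the level used for the geometries, where the barrier in electronic energy above the separated molecules at B3LYP-D3(BJ)/def2-SVP in the gas phase for the 2-pyridyl member, -1.3 kcal/mol, is higher than that for the ethoxycarbonyl member, -3.1 kcal/mol.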